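Every path in this case starts from the same two molecules, the dipole `C/[N+:1]([CH2-:6])=[CH:2]/[C:9](C)=O` and the alkene `C/[CH:5]=[CH:3]/CC#N`. Every path also ends in a five-membered ring that holds one nitrogen atom. In the dipole, N1 is the middle atom and carries the formal positive charge. C6 is a methylene end with the formal negative charge, and C2, at the other end, bears the carbonyl group through C9. In the alkene, C5 bears a methyl group and C3 a cyanomethyl group.

Two bonds form on each path, and each end of the dipole must find its partner among the two alkene carbons. That choice is one branch of the fork. Path 2 pairs C2 with C5 and C6 with C3: `C/[N+:1]([CH2-:6])=[CH:2]/[C:9](C)=O.C/[CH:5]=[CH:3]/CC#N>>C[N:1]1[CH2:6][C@@H:3](CC#N)[C@H:5](C)[C@@H:2]1[C:9](C)=O`. Path 4 pairs the atoms the other way round, C2 with C3 and C6 with C5: `C/[N+:1]([CH2-:6])=[CH:2]/[C:9](C)=O.C/[CH:5]=[CH:3]/CC#N>>C[N:1]1[CH2:6][C@@H:5](C)[C@H:3](CC#N)[C@H:2]1[C:9](C)=O`. Path 3 makes the same two bonds as path 4, and path 1 the same two as path 2. The other branch goes by name: path 2 and path 4 are exo, path 3 and path 1 are endo, with methyl as the reference group. In all four transition states, the carbonyl group at C9 is s-cis to the reacting N1-C2 double bond. On every path, C5-C3 and N1-C2 each drop to a single bond. As drawn, the products of path 2, path 4, path 3 and path 1 are `CC(=O)[C@H]1[C@@H](C)[C@H](CC#N)CN1C`, `CC(=O)[C@@H]1[C@@H](CC#N)[C@H](C)CN1C`, `CC(=O)[C@H]1[C@@H](CC#N)[C@H](C)CN1C` and `CC(=O)[C@H]1[C@H](C)[C@@H](CC#N)CN1C`.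

Several questions stand open. Which pairing of atoms and which name come with which barrier? Do the paths that share their two new bonds lie close together? One convention applies to everything said about the bonds: bond orders are Wiberg bond orders in the IAO basis, at B3LYP-D3(BJ)/def2-SVP.

Take path 2 and ask how far its two new bonds have come at the saddle point. C2-C5 stands at 24% of its change in bond order at the transition state of path 2, and C6-C3 stands at 43% of its change in bond order. The two forming bonds have made 33% of their change in bond order on average, with a synchronicity of 0.71 at the transition state of path 2. Energies enter at this point. The setting, unless another is named: electronic energy, ωB97M-V/def2-TZVP//B3LYP-D3(BJ)/def2-SVP, the gas phase, with a barrier measured from the separated molecules. Path 2 has a barrier of 6.5 kcal/mol in electronic energy above the separated molecules at ωB97M-V/def2-TZVP//B3LYP-D3(BJ)/def2-SVP in the gas phase on path 2.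

Path 4 brings the opposite pairing of atoms, again under the exo name. C2-C3 stands at 24% of its change in bond order at the transition state of path 4, and C6-C5 stands at 38% of its change in bond order. The two forming bonds have made 31% of their change in bond order on average, with a synchronicity of 0.78 at the transition state of path 4. Path 4 has a barrier of 5.3 kcal/mol in electronic energy above the separated molecules at ωB97M-V/def2-TZVP//B3LYP-D3(BJ)/def2-SVP in the gas phase on path 4.

Path 3 makes the bonds of path 4 under the endo name. C2-C3 stands at 22% of its change in bond order at the transition state of path 3, and C6-C5 stands at 45% of its change in bond order. The two forming bonds have made 33% of their change in bond order on average, with a synchronicity of 0.66 at the transition state of path 3. Path 3 has a barrier of 7.4 kcal/mol in electronic energy above the separated molecules at ωB97M-V/def2-TZVP//B3LYP-D3(BJ)/def2-SVP in the gas phase on path 3.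

Path 1 makes the bonds of path 2, also under the endo name. C2-C5 stands at 24% of its change in bond order at the transition state of path 1, and C6-C3 stands at 37% of its change in bond order. The two forming bonds have made 30% of their change in bond order on average, with a synchronicity of 0.78 at the transition state of path 1. Path 1 has a barrier of 6.3 kcal/mol in electronic energy above the separated molecules at ωB97M-V/def2-TZVP//B3LYP-D3(BJ)/def2-SVP in the gas phase on path 1.

How wide is the spread? The four paths cover a range of 2.1 kcal/mol between the lowest and the highest value of the barrier in electronic energy above the separated molecules at ωB97M-V/def2-TZVP//B3LYP-D3(BJ)/def2-SVP in the gas phase in the series. Which pairs can be told apart? The barrier in electronic energy above the separated molecules at ωB97M-V/def2-TZVP//B3LYP-D3(BJ)/def2-SVP in the gas phase on path 4, 5.3 kcal/mol, is lower than that on path 3, 7.4 kcal/mol. Set beside path 2, the barrier in electronic energy above the separated molecules at ωB97M-V/def2-TZVP//B3LYP-D3(BJ)/def2-SVP in the gas phase on path 4, 5.3 kcal/mol, is lower than that on path 2, 6.5 kcal/mol. For the two paths that share C2-C5 and C6-C3, the barrier in electronic energy above the separated molecules at ωB97M-V/def2-TZVP//B3LYP-D3(BJ)/def2-SVP in the gas phase on path 2, 6.5 kcal/mol, and that on path 1, 6.3 kcal/mol, are about the same. That leaves path 4 and path 1: the barrier in electronic energy above the separated molecules at ωB97M-V/def2-TZVP//B3LYP-D3(BJ)/def2-SVP in the gas phase of path 1 and that of path 4 lie 0.9 kcal/mol apart, which counts as about the same. On this pair, path 4 and path 1 lie too close to name a winner.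

Where do the saddle points stand along their paths? The transition state is early in all four paths. On the matter of the two new bonds, at the transition state of path 2, C6-C3 is further along than C2-C5, and at the transition state of path 3, C6-C5 is further along than C2-C3.

What separates the two sides of each reaction? Path 2 has a reaction energy of -56.1 kcal/mol in electronic energy between the separate, relaxed molecules of the two sides at ωB97M-V/def2-TZVP//B3LYP-D3(BJ)/def2-SVP in the gas phase on path 2. Path 4 has a reaction energy of -57.0 kcal/mol in electronic energy between the separate, relaxed molecules of the two sides at ωB97M-V/def2-TZVP//B3LYP-D3(BJ)/def2-SVP in the gas phase on path 4. Path 3 has a reaction energy of -55.6 kcal/mol in electronic energy between the separate, relaxed molecules of the two sides at ωB97M-V/def2-TZVP//B3LYP-D3(BJ)/def2-SVP in the gas phase on path 3. Path 1 has a reaction energy of -57.8 kcal/mol in electronic energy between the separate, relaxed molecules of the two sides at ωB97M-V/def2-TZVP//B3LYP-D3(BJ)/def2-SVP in the gas phase on path 1.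

One further set of barriers remains for the reader to place beside the first. Path 2 has a barrier of 1.0 kcal/mol in electronic energy above the separated molecules at B3LYP-D3(BJ)/def2-SVP in the gas phase on path 2. Path 4 has a barrier of 0.5 kcal/mol in electronic energy above the separated molecules at B3LYP-D3(BJ)/def2-SVP in the gas phase on path 4. Path 3 has a barrier of 1.7 kcal/mol in electronic energy above the separated molecules at B3LYP-D3(BJ)/def2-SVP in the gas phase on path 3. Path 1 has a barrier of 1.6 kcal/mol in electronic energy above the separated molecules at B3LYP-D3(BJ)/def2-SVP in the gas phase on path 1.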